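Bonds to make and break in `C[C:4](=[CH2:2])[CH2:6][O:1][S@@:5](=O)c1ccncc1>>C[C:4]([CH2:2][S:5](=O)(c1ccncc1)=[O:1])=[CH2:6]`: C2-S5 forms, C6-O1 breaks. As drawn, from left to right, this step is a [2,3] rearrangement of an allyl sulfinate to an allyl sulfone. The reactant is the sulfinate. S5 carries O1, a doubly bonded oxygen and a pyridine ring attached through the carbon para to the ring nitrogen, and the drawing marks S5 as a stereocentre. O1 links S5 to C6, a methylene group. C6 is bonded to C4, which bears a methyl group and a double bond to C2, the terminal methylene. S5, O1, C6, C4 and C2 make up an open chain in the reactant, with S5 and C2 as its two ends. At the saddle point these reacting atoms form a ring of five atoms. On the way to the product, C4-C6 rises to a double bond, C2-C4 drops to a single bond, and O1-S5 rises to a double bond. In the sulfone, S5 bears two doubly bonded oxygens and C2, now a methylene group linking S5 to C4, while C6 is the new terminal methylene. Both barriers start from the reactant at its lowest located minimum; B3LYP-D3(BJ)/def2-SVP, gas phase, is the level of geometries, harmonic frequencies and energies alike; in this class one molecule passes through the saddle point. No vibration is ever at rest; what all of them keep at absolute zero is the zero-point energy, and its change enters the barrier. This step's barrier is 36.2 kcal/mol in electronic energy and 34.9 kcal/mol with zero-point energy: a correction of -1.3 kcal/mol. -1.2 kcal/mol is the median correction over 98 of the class's steps, and -1.5 kcal/mol to -0.9 kcal/mol holds four in five of them; the step told here lies inside that range. Once 1.2 kcal/mol was taken off, the electronic barrier came within the margin, 0.3 kcal/mol, of the barrier with zero-point energy in at least four of five counted steps; estimate a further step likewise. Tried on this step: 36.2 kcal/mol with 1.2 kcal/mol taken off comes to 35.0 kcal/mol; the calculation gives 34.9 kcal/mol: 0.1 kcal/mol off, inside the margin.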